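`CC[C:2](C(=O)OC)=[N+:7]=[N-:8].N#C[C:6]#[C:5]C#N`

The bonds to make are C2-C6 and N8-C5, and no bond breaks outright: `CC[C:2](C(=O)OC)=[N+:7]=[N-:8].N#C[C:6]#[C:5]C#N>>CC[C@@:2]1(C(=O)OC)[N:7]=[N:8][C:5](C#N)=[C:6]1C#N`. As drawn, from left to right, this step is a 1,3-dipolar cycloaddition of a diazo compound to an alkyne.

The diazo carbon is C2. It carries an ethyl group and a methyl ester group, the ester attached through its carbonyl carbon, and it is joined by a double bond to N7. N7 holds the formal positive charge and is joined by a second double bond to the terminal N8, which holds the formal negative charge and bears no other substituent. The two ends of this three-atom unit, C2 and N8, are the atoms that take up the new bonds.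

The alkyne is symmetric as drawn: C5 and C6 are joined by a triple bond, each bears one cyano group, and neither carries a hydrogen. Apart from the labels, there is one way of joining the two molecules end to end: C2 goes to C6 and N8 goes to C5. At the saddle point the reacting atoms C2, N7, N8, C5 and C6 form a ring of five atoms, and the ester carbonyl group there is s-trans to the C2-N7 bond.

C2-N7 drops to a single bond. C6-C5 drops to a double bond. Between N7 and N8 the drawing has a double bond on both sides of the arrow.

New in the product is a neutral ring with no formal charges. C2 now bears the ethyl group, the ester group, N7 and C6, four different substituents, and it is drawn with one configuration. C5 and C6 each keep their cyano group, and C5 now bears N8.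

Counted from the separated molecules: electronic energies, gas phase, geometries from B3LYP-D3(BJ)/def2-SVP throughout. This step's barrier is 12.0 kcal/mol at M06-2X/def2-TZVP and 9.9 kcal/mol at ωB97M-V/def2-TZVP: it moves by -2.1 kcal/mol. Eight of ten of the 226 steps of its class computed alike show a move between -2.4 kcal/mol and -1.4 kcal/mol, with a median of -1.9 kcal/mol: this step lies inside that span. In eight of ten or more of these steps the class's median, added to the barrier at M06-2X/def2-TZVP, gave the barrier at ωB97M-V/def2-TZVP to within 0.5 kcal/mol: on a next step of the class computed alike allow for that much. Tried on this step: 10.1 kcal/mol expected, 9.9 kcal/mol found at ωB97M-V/def2-TZVP: off by 0.2 kcal/mol, inside the allowance.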